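Look at the reaction as drawn, `COC[S@@:4](=O)[O:9][CH2:5][CH:6]=[C:3](C)C>>COC[S:4](=O)(=[O:9])[C:3](C)(C)[CH:6]=[CH2:5]`, and start with what sits at its reacting atoms. The step drawn here, read from left to right, is a [2,3] rearrangement of an allyl sulfinate to an allyl sulfone. What does S4 carry in the reactant? It carries a methoxymethyl group, one doubly bonded oxygen, and O9, which ties it to the allyl chain. And what is on that chain? O9 is bonded to the methylene carbon C5, and C5 is bonded to C6, which bears one hydrogen. C6 is joined by the double bond to C3, and C3 bears two methyl groups. Which bonds change? C5-O9 breaks and C3-S4 forms. C3-C6 drops to a single bond, C6-C5 rises to a double bond, and O9-S4 rises to a double bond. At the saddle point, S4, O9, C5, C6 and C3 form a ring of five atoms. What is new in the product? S4 now bears two doubly bonded oxygens, and C3 bears S4, its two methyl groups and a vinyl group. Gas phase, electronic energies, barriers from the reactant at its lowest located minimum; the geometries come from B3LYP-D3(BJ)/def2-SVP. At M06-2X/def2-TZVP this step's barrier is 34.1 kcal/mol, at ωB97M-V/def2-TZVP 32.1 kcal/mol: a move by -2.0 kcal/mol. The moves of 98 steps computed alike in its class have the median -1.5 kcal/mol; eight of ten of those steps lie between -1.9 kcal/mol and -1.1 kcal/mol: this step lies under the lower end of that span. The ωB97M-V/def2-TZVP barrier of a next step computed alike is estimated from its M06-2X/def2-TZVP barrier by adding the class's median, and 0.4 kcal/mol is the allowance: for eight of ten or more of the counted steps the allowance was enough. Before anything is added, this step's two barriers stand 2.0 kcal/mol apart; the median puts the sum at 32.6 kcal/mol, a distance of 0.5 kcal/mol: outside the allowance. This step is one of the 98 steps counted.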